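On seeing `CO[C:5]1([CH2:1][CH:6]=O)C[N:4]1N` beside `CO[C:5](C[N:4](N)[CH:6]=O)=[CH2:1]`, the forecaster thought of an acyl group passing from carbon to nitrogen while a three-membered ring opens. The drawn structures allow that reading. N4 and C5 are ring partners in the aziridine, C5 carries a methoxy group and the C1 methylene, and C1 carries the formyl carbon C6. In the product the ring is gone. N4-C5 breaks, C6-C1 breaks, N4-C6 forms, and C5-C1 rises to a double bond. The reacting atoms N4, C5, C1 and C6 make up a ring of four at the transition state.

The forecaster reasoned that the methoxy group on C5 should ease the stretching of the ring bond, since positive charge developing on that carbon would be supported by the neighbouring oxygen lone pair. It reasoned further that the amino group on N4 would sharpen the attack of N4 on the carbonyl carbon, so that the new bond to C6 should be fairly advanced at the saddle point. The forecaster pictured the new bond as the shorter of the two contacts to nitrogen. It also argued that three bonds changing at once in a compact array would be costly, and that the attack on C6 would have to take place with the ring only partly opened. From these considerations the forecaster concluded that all changes would stand at a like stage, and it expected a transition state of central character.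

The geometry comes first. In the starting minimum the calculation gives N4-C5 measuring 1.44 Å at the reactant end of the path and C6-C1 measuring 1.52 Å. At the saddle point it gives 2.02 Å for N4-C6 and 1.66 Å for C6-C1 and 2.16 Å for N4-C5 at the transition state. The finished amide bond appears as N4-C6 measuring 1.37 Å at the product end of the path.

How far has each bond gone? A convention is needed here: the charges are IAO charges and the bond orders are of Wiberg's kind, in the IAO basis, at B3LYP-D3(BJ)/def2-SVP. The calculation gives an N4-C5 bond order of 0.09 at the transition state and an N4-C6 bond order of 0.48. For the carbon-carbon bond that is to be given up it gives a C6-C1 bond order of 0.75, and for its neighbour a C5-C1 bond order of 1.15. Expressed as progress, N4-C5 stands at 92% of its change in bond order, while N4-C6 stands at 39% of its change in bond order. For the remaining bond, C6-C1 stands at 24% of its change in bond order. Contrary to the forecast that all changes would stand at a like stage, N4-C5 is well ahead of the other two bonds. On the average of the three, the three forming and breaking bonds have made 52% of their change in bond order on average. As for the course of the path, the path runs in two stages through a single transition state, with no minimum between them; within it, along the path N4-C5 changes before N4-C6, and along the path N4-C5 changes before C6-C1.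

The charges bear on the polarisation that the forecaster invoked. On nitrogen the calculation gives -0.22 e on N4 at the reactant end of the path and then -0.36 e on N4 at the transition state. On the methoxy-bearing carbon it gives 0.31 e on C5 at the reactant end of the path and then 0.37 e on C5 at the transition state.

For the energies, energies are given in electronic energy at ωB97M-V/def2-TZVP//B3LYP-D3(BJ)/def2-SVP in the gas phase, unless something else is named, and a barrier is counted from the minimum at the reactant end of the path. The calculation gives a barrier of 45.4 kcal/mol in electronic energy above the minimum at the reactant end of the path at ωB97M-V/def2-TZVP//B3LYP-D3(BJ)/def2-SVP in the gas phase. For the step as a whole it gives a reaction energy of -21.6 kcal/mol in electronic energy between the minima at the two ends of the path at ωB97M-V/def2-TZVP//B3LYP-D3(BJ)/def2-SVP in the gas phase.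

The verdicts can now be taken item by item. On the character of the saddle point: the blind forecast that the transition state would be central holds: the saddle point is central. On the ring bond: the blind forecast of 2.05 Å for N4-C5 at the transition state came out 0.11 Å too short, which counts as a hit. On the new bond to nitrogen: the forecast of 1.85 Å for N4-C6 came out 0.17 Å too short. On the height of the climb: the blind forecast of 38.0 kcal/mol for the barrier in electronic energy above the minimum at the reactant end of the path at ωB97M-V/def2-TZVP//B3LYP-D3(BJ)/def2-SVP in the gas phase came out 7.4 kcal/mol too low.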